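The forecaster thought at once of a double hydrogen transfer between two unsaturated molecules. The reaction is `C[C:4]#[CH:8].NC[CH:7]=[CH2:5]>>C[CH:4]=[CH2:8].NC[C:7]#[CH:5]`. One molecule carries a carbon-carbon double bond, the other a carbon-carbon triple bond, and each of the two alkene carbons hands one hydrogen across.

What must change can be read off the drawing. C7-H7 breaks and C5-H5 breaks on the alkene. C4-H7 forms and C8-H5 forms on the alkyne. The products are `[CH2:8]=[CH:4]C` and `[CH:5]#[C:7]CN`. The reacting atoms, four carbons and two hydrogens, close a ring of six atoms at the transition state. To fix the names, partner A is `[CH2:5]=[CH:7]CN`, which bears H7, C5, H5 and C7, and partner B is `[CH:8]#[C:4]C`, which bears C4 and C8.

Where on the path would the transition state lie? The forecaster reasoned that the cost of turning an alkene into an alkyne should roughly be returned by turning an alkyne into an alkene. It thought that the methyl group and the aminomethyl group would do little to tilt this balance. The forecaster judged the amino group to be of weak influence, since it is one carbon removed from C7 and was thought to be out of conjugation with the reacting bond. With a nearly neutral exchange, the transition state was expected to be central.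

How long would the stretched bonds be? The forecaster expected the breaking and the forming bonds to hydrogen to be stretched to comparable lengths. It guessed that C8-H5 would be somewhat longer than C7-H7.

How high would the barrier be? The forecaster argued that both hydrogens would have to be part-transferred at once while the carbon framework rehybridises. The climb from the complex of the two molecules was therefore expected to be demanding.

Now the geometry of the computed saddle point. On the alkene side the bond starts with C7-H7 measuring 1.10 Å at the reactant end of the path, and the optimised structure then has C7-H7 measuring 1.35 Å at the transition state. On this length, the forecast of 1.40 Å for C7-H7 came out 0.05 Å too long, which counts as a hit.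

The bond to the terminal alkyne carbon comes next. The saddle point shows C8-H5 measuring 1.36 Å, and the path ends with C8-H5 measuring 1.09 Å at the product end of the path. The blind forecast of 1.42 Å for C8-H5 at the transition state came out 0.06 Å too long, which counts as a hit.

What of the other two bonds to hydrogen? The remaining pair is found with C4-H7 measuring 1.37 Å and C5-H5 measuring 1.37 Å.

How far has each bond come? A word on the measures: the bond orders are of Wiberg's kind, in the IAO basis and the charges are IAO charges, at B3LYP-D3(BJ)/def2-SVP. By these measures C7-H7 stands at 50% of its change in bond order at the transition state, and C8-H5 stands at 50% of its change in bond order. Over the whole set, on average the four forming and breaking bonds stand at 50% of their change in bond order. The two carbon-carbon bonds carry a C7-C5 bond order of 2.27 and a C4-C8 bond order of 2.27. The calculation also finds a synchronicity of 0.99 at the transition state, and the path has a single stage. As to the place of the saddle point on the path, the blind forecast that the transition state would be central holds: the transition state is central.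

Does charge pass from one molecule to the other? According to the computed charges, partner A has given up 0.12 e of charge at the transition state.

What does the reshaping of each molecule cost? The convention for the energies comes here: unless something else is named, an energy here is an electronic energy at M06-2X/def2-TZVP on geometries from B3LYP-D3(BJ)/def2-SVP in the gas phase, and a barrier is counted from the complex of the two partners. Split into its parts, the 54.5 kcal/mol of electronic energy to distort partner A, the 23.7 kcal/mol of electronic energy to distort partner B and the electronic interaction energy of -28.1 kcal/mol between them add up to the barrier of 50.1 kcal/mol in electronic energy above the separated molecules at B3LYP-D3(BJ)/def2-SVP in the gas phase.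

How do the two ends of the path compare in energy? Between them lies a reaction energy in electronic energy between the minima at the two ends of the path at M06-2X/def2-TZVP//B3LYP-D3(BJ)/def2-SVP in the gas phase that comes to 1.8 kcal/mol.

There remains the height of the climb itself. The saddle point stands at a barrier in electronic energy above the complex of the two partners at M06-2X/def2-TZVP//B3LYP-D3(BJ)/def2-SVP in the gas phase that comes to 60.8 kcal/mol. For this quantity, the blind forecast of 53.0 kcal/mol for the barrier in electronic energy above the complex of the two partners at M06-2X/def2-TZVP//B3LYP-D3(BJ)/def2-SVP in the gas phase came out 7.8 kcal/mol too low.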